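What is the barrier of the step below, and from where and at what level is it counted?

In `CC(=O)/[CH:4]=[CH:9]/[CH2:7][S@@:5](C)=[O:6]` an acetyl group sits on C4, C4 is double-bonded to C9, C9 is joined to the methylene carbon C7, and C7 bears S5, which carries a methyl group and O6. The labelled step is `CC(=O)/[CH:4]=[CH:9]/[CH2:7][S@@:5](C)=[O:6]>>CC(=O)[C@@H:4]([CH:9]=[CH2:7])[O:6][S:5]C`. C4-O6 forms, C7-S5 breaks, C4-C9 drops to a single bond, C9-C7 rises to a double bond and S5-O6 drops to a single bond. C4, C9, C7, S5 and O6 make up a ring of five atoms at the transition state, where the acetyl carbonyl group is s-cis to the reacting C4-C9 double bond.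

The step drawn here, read from left to right, is a [2,3]-sigmatropic rearrangement of an allylic sulfoxide or selenoxide (the Mislow-Evans type).

The forecaster reasoned that the step would be a closed-shell process with limited bond reorganisation. It judged that the ketone would make C4 electron-poor and help the oxygen approach, mistaking C4 for the electron-poor end of the alkene, which in this enone is the β carbon, C9. It expected the conjugation of the alkene with the ketone to be given up at the transition state. The s-cis arrangement should add a small price from the carbonyl oxygen nearing O6. For the product, the forecaster argued that replacing the sulfur-oxygen double bond by a weaker single bond plus a carbon-oxygen single bond would cost energy. It expected the new C9-C7 double bond to be cut off from the carbonyl, with slight compensation from the oxygen next to the carbonyl. It concluded that the step would be clearly uphill.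

For what comes next, energies are given in electronic energy at ωB97M-V/def2-TZVP//B3LYP-D3(BJ)/def2-SVP in the gas phase, unless something else is named, and a barrier is counted from the reactant at its lowest located minimum. The calculation arrives at a barrier in electronic energy above the reactant at its lowest located minimum at ωB97M-V/def2-TZVP//B3LYP-D3(BJ)/def2-SVP in the gas phase that comes to 25.9 kcal/mol. The blind forecast of 23.0 kcal/mol for the barrier in electronic energy above the reactant at its lowest located minimum at ωB97M-V/def2-TZVP//B3LYP-D3(BJ)/def2-SVP in the gas phase came out 2.9 kcal/mol too low.

The step has one reactant molecule. A second starting point is the end of the path itself, and it brings a barrier in electronic energy above the minimum at the reactant end of the path at ωB97M-V/def2-TZVP//B3LYP-D3(BJ)/def2-SVP in the gas phase that comes to 25.9 kcal/mol.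

The same saddle point can also be taken through other levels: on the geometries optimised at B3LYP-D3(BJ)/def2-SVP, the saddle point's and those of the minima on both sides, the barrier in electronic energy above the reactant at its lowest located minimum in the gas phase comes to 11.8 kcal/mol at B3LYP-D3(BJ)/def2-SVP, 19.4 kcal/mol at B3LYP-D3(BJ)/def2-TZVP, 19.3 kcal/mol at M06-2X/6-311+G(d,p), 20.7 kcal/mol at ωB97X-D/6-311+G(d,p) and 25.9 kcal/mol at ωB97M-V/def2-TZVP. Each of these can be set against the level of the geometry. Going from B3LYP-D3(BJ)/def2-SVP to B3LYP-D3(BJ)/def2-TZVP//B3LYP-D3(BJ)/def2-SVP, in electronic energy in the gas phase, raises the barrier, counted from the reactant at its lowest located minimum, by 7.6 kcal/mol. Next, going from B3LYP-D3(BJ)/def2-SVP to M06-2X/6-311+G(d,p)//B3LYP-D3(BJ)/def2-SVP, in electronic energy in the gas phase, raises the barrier, counted from the reactant at its lowest located minimum, by 7.5 kcal/mol. Finally, going from B3LYP-D3(BJ)/def2-SVP to ωB97X-D/6-311+G(d,p)//B3LYP-D3(BJ)/def2-SVP, in electronic energy in the gas phase, raises the barrier, counted from the reactant at its lowest located minimum, by 8.9 kcal/mol.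

The path closes with a reaction energy in electronic energy between the minima at the two ends of the path at ωB97M-V/def2-TZVP//B3LYP-D3(BJ)/def2-SVP in the gas phase that comes to 4.5 kcal/mol. Beside it stands a reaction energy in electronic energy between the minima at the two ends of the path at B3LYP-D3(BJ)/def2-SVP in the gas phase that comes to -4.5 kcal/mol. The step also has a reaction energy in electronic energy between the separate, relaxed molecules of the two sides at ωB97M-V/def2-TZVP//B3LYP-D3(BJ)/def2-SVP in the gas phase that comes to 3.4 kcal/mol. The blind forecast of 10.0 kcal/mol for the reaction energy in electronic energy between the separate, relaxed molecules of the two sides at ωB97M-V/def2-TZVP//B3LYP-D3(BJ)/def2-SVP in the gas phase came out 6.6 kcal/mol too high.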